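How close can someone come to this barrier and this transition state from the structures alone?

Start with what the forecaster could see, and what not. It could see the structures, the bonds that change, the level and the medium, and it could see no number from the calculation. So begin where it began, with the drawing: `C[C:2]([CH:9]=[CH2:4])=[CH2:1].Fc1ccc(C[CH:7]=[O:8])cc1>>C[C:2]1=[CH:9][CH2:4][O:8][C@@H:7](Cc2ccc(F)cc2)[CH2:1]1`.

The step drawn here, read from left to right, is a hetero-Diels-Alder reaction of a diene with a heterodienophile.

Partner A is `[CH2:4]=[CH:9][C:2](=[CH2:1])C`, which bears C1, C2, C4 and C9, and partner B is `[O:8]=[CH:7]Cc1ccc(F)cc1`, which bears C7 and O8.

Read the structures slowly. Partner A is a chain of four carbons, C1, C2, C9 and C4, with double bonds at both ends and a methyl group on C2. In partner B, C7 carries O8 as a carbonyl group, and a methylene link joins C7 to a fluorinated benzene ring. Two bonds form: C1-C7 and C4-O8. C2-C9 rises to a double bond. C1-C2 drops to a single bond, C9-C4 drops to a single bond and C7-O8 drops to a single bond. The product carries a six-membered ring with one oxygen in it.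

Now follow the forecaster's reasoning. The forecaster reasoned that the methyl group on C2 would make C1 the nucleophilic end of partner A, and it thought that C1 would attack C7. It reasoned that C1-C7 would be much further advanced than C4-O8 at the transition state, and it thought that C4-O8 would wait for charge to reach O8. It expected C4-O8 to be clearly the longer of the two distances. The forecaster pictured a ring partly formed at the transition state, and it concluded that the transition state would sit midway along the path. The forecaster judged partner B a poor dienophile because its carbonyl group looked unactivated. The forecaster reasoned that joining two molecules into one would cost entropy, and it concluded that this cost and the electronic cost would both weigh on the barrier in free energy.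

Now we can go through the calculation one item at a time, beginning with the distances. The optimised structure has C1-C7 at 2.03 Å at the transition state. The forecast of 2.05 Å for C1-C7 came out 0.02 Å too long, which counts as a hit. The other forming bond appears in that structure as C4-O8 at 2.07 Å. On the carbon-oxygen distance, the forecast of 2.35 Å for C4-O8 came out 0.28 Å too long.

A second measure comes next. By bond order is meant the Wiberg bond order in the IAO basis, by charge the IAO charge, at B3LYP-D3(BJ)/def2-SVP. The two forming bonds show a bond order of 0.48 for C1-C7 at the transition state and a bond order of 0.33 for C4-O8. Partner A carries a bond order of 1.37 for C2-C9, a bond order of 1.38 for C1-C2 and a bond order of 1.51 for C9-C4. In partner B the carbonyl group has a bond order of 1.43 for C7-O8. Expressed as progress, C1-C7 has made 49% of its change in bond order, and C4-O8 has made 34% of its change in bond order. On average the two forming bonds stand at 41% of their change in bond order. The calculation assigns this structure a synchronicity of 0.82 at the transition state. As for its place on the path, the blind forecast that the transition state would be central holds: the saddle point is central. Along the path the bonds change in one stage.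

Which way do the frontier orbitals and the charge point? The gap from the HOMO of partner A to the LUMO of partner B at B3LYP-D3(BJ)/def2-SVP, 5.2 eV, is smaller than the gap from the HOMO of partner B to the LUMO of partner A at B3LYP-D3(BJ)/def2-SVP, 6.0 eV. Turning to charge, partner A has given up 0.21 e of charge at the transition state, and partner B has taken up 0.21 e of charge at the transition state.

That leaves the height of the barrier, the item you asked about. What follows is free energy (low modes after Grimme, 1 atm) at ωB97M-V/def2-TZVP on geometries from B3LYP-D3(BJ)/def2-SVP in the gas phase, with each barrier counted from the separated molecules, wherever nothing else is named. Begin with the cost of deforming each partner and the interaction between them. The 26.6 kcal/mol of electronic energy to distort partner A, the 14.0 kcal/mol of electronic energy to distort partner B and the electronic interaction energy of -21.9 kcal/mol between them add up to the barrier of 18.7 kcal/mol in electronic energy above the separated molecules at B3LYP-D3(BJ)/def2-SVP in the gas phase. Across the whole step, the calculation has a reaction energy of -9.5 kcal/mol in free energy (low modes after Grimme, 1 atm) between the separate, relaxed molecules of the two sides at ωB97M-V/def2-TZVP//B3LYP-D3(BJ)/def2-SVP in the gas phase.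

Now take the barrier in free energy, method by method. On the geometries optimised at B3LYP-D3(BJ)/def2-SVP, the saddle point's and those of the minima on both sides, the barrier in free energy (low modes after Grimme, 1 atm) above the separated molecules in the gas phase comes to 34.5 kcal/mol at B3LYP-D3(BJ)/def2-SVP, 41.7 kcal/mol at B3LYP/6-31G(d), 33.8 kcal/mol at B3LYP-D3(BJ)/6-31G(d), 41.5 kcal/mol at ωB97X-D/def2-TZVP and 40.4 kcal/mol at ωB97M-V/def2-TZVP. The blind forecast of 33.0 kcal/mol for the barrier in free energy (low modes after Grimme, 1 atm) above the separated molecules at ωB97M-V/def2-TZVP//B3LYP-D3(BJ)/def2-SVP in the gas phase came out 7.4 kcal/mol too low.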